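The forecaster in this case could see the structures, the bonds that change, the level and the medium; it could see no number of the calculation, neither an energy nor a distance nor a charge. The step as drawn is `C[CH2:5][C@H:8](C(F)(F)F)[O:3][CH:7]=[O:9]>>C/[CH:5]=[CH:8]\C(F)(F)F.[O:3]=[CH:7][OH:9]`. As drawn, from left to right, this step is an ester pyrolysis (syn elimination of an acid from a carboxylic or carbonic ester). In the reactant, C8 bears the trifluoromethyl group and the ester oxygen O3, while C5 bears H5 and a methyl group. O3 is joined to C7, and C7 carries the carbonyl oxygen O9. The drawing forms one bond, H5-O9, and breaks two, H5-C5 and C8-O3. C5-C8 rises to a double bond, O3-C7 rises to a double bond and C7-O9 drops to a single bond. The atoms C5, H5, O9, C7, O3 and C8 form a ring of six at the transition state.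

The forecaster reasoned that the carbonyl oxygen O9 was a weak base and that the carbon-hydrogen bond at C5 was unactivated, and it expected both to weigh on the barrier. The forecaster argued that the trifluoromethyl group on C8 would destabilize positive charge at C8 as the carbon-oxygen bond stretched. It reasoned that this should raise the barrier relative to a simple alkyl formate. The methyl group on C5 was expected to offer some help. The forecaster concluded that these factors would net out in a raised barrier. For the saddle point the forecaster pictured the hydrogen roughly midway between C5 and O9. It expected the breaking of the carbon-oxygen bond at C8 to be well on its way there. The forecaster inferred a late transition state from the cost of fragmenting one molecule into two.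

On the energies, the level is ωB97M-V/def2-TZVP//B3LYP-D3(BJ)/def2-SVP in the gas phase and the energies are given in electronic energy, unless something else is named; a barrier is counted from the minimum at the reactant end of the path. The calculation gives a 49.9 kcal/mol barrier in electronic energy above the minimum at the reactant end of the path at ωB97M-V/def2-TZVP//B3LYP-D3(BJ)/def2-SVP in the gas phase for this step. The blind forecast of 48.0 kcal/mol for the barrier in electronic energy above the minimum at the reactant end of the path at ωB97M-V/def2-TZVP//B3LYP-D3(BJ)/def2-SVP in the gas phase lies 1.9 kcal/mol under the calculated value and counts as a hit. The same path carries a 5.7 kcal/mol reaction energy in electronic energy between the minima at the two ends of the path at ωB97M-V/def2-TZVP//B3LYP-D3(BJ)/def2-SVP in the gas phase. As to the course of the path, along the path the bonds change in one stage.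

Geometry comes next, beginning with the carbon-oxygen bond at C8. The optimised structures have C8-O3 measuring 1.44 Å at the reactant end of the path and C8-O3 measuring 1.99 Å at the transition state. The forecast of 2.05 Å for C8-O3 is 0.06 Å longer than the calculated value and counts as a hit. The hydrogen in transit is the next matter. The calculation has H5-O9 measuring 0.98 Å at the product end of the path and H5-O9 measuring 1.30 Å at the transition state. The forecast of 1.30 Å for H5-O9 is exactly the calculated value and counts as a hit. On the carbon side of that hydrogen, the computed path has H5-C5 measuring 1.10 Å at the reactant end of the path and H5-C5 measuring 1.32 Å at the transition state.

How far each bond has come is the next question. By bond order is meant the Wiberg bond order in the IAO basis, by charge the IAO charge, at B3LYP-D3(BJ)/def2-SVP. The migrating hydrogen carries a charge of 0.14 e on H5 at the reactant end of the path and a charge of 0.28 e on H5 at the transition state. The ester oxygen carries a charge of -0.34 e on O3 at the reactant end of the path and a charge of -0.45 e on O3 at the transition state. The optimised saddle point has a bond order of 0.37 for H5-O9, a bond order of 0.44 for H5-C5 and a bond order of 0.36 for C8-O3. The bond order of C8-O3 at the transition state, 0.36, is smaller than that of H5-C5, 0.44. Elsewhere in the ring the structure carries a bond order of 1.36 for C5-C8 at the transition state, a bond order of 1.47 for O3-C7 and a bond order of 1.46 for C7-O9. H5-O9 has made 47% of its change in bond order, and H5-C5 has made 53% of its change in bond order. C8-O3 has made 60% of its change in bond order. On average the three forming and breaking bonds stand at 53% of their change in bond order. The blind forecast that the transition state would be late does not hold: the saddle point is central.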